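Notes to self on what "the barrier" means for one saddle point. Start with the structures. The diene `[cH:4]1[cH:3][cH:1]o[cH:9]1` is a five-membered ring in which the oxygen is bonded to both C1 and C9; every carbon of that ring carries only a hydrogen. Its partner `O=C1[CH:6]=[CH:8]C(=O)C(Cl)=C1` is a six-membered ring with two carbonyl groups. C6 and C8 are joined by a double bond, each bears one hydrogen, and each sits next to one of the carbonyl carbons. The chlorine is on the other double bond of that ring, which takes no part here.

What has to happen: C1-C6 forms and C9-C8 forms. C1-C3 drops to a single bond, C4-C9 drops to a single bond, C6-C8 drops to a single bond, and C3-C4 rises to a double bond. The reacting atoms make a ring of six at the transition state, and the shape is exo. The product is `O=C1C(Cl)=CC(=O)[C@H:6]2[C@@H:8]1[C@@H:9]1[CH:4]=[CH:3][C@H:1]2O1`, with the oxygen bridging C1 and C9.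

Questions to keep open: how high is the climb, and how does the figure change with the kind of energy, the level and the medium?

Convention for these notes: barriers are counted from the separated molecules; unless something else is named they are given in electronic energy, in the gas phase, at ωB97M-V/def2-TZVP//B3LYP-D3(BJ)/def2-SVP. For this saddle point the calculation gives a 14.6 kcal/mol barrier in electronic energy above the separated molecules at ωB97M-V/def2-TZVP//B3LYP-D3(BJ)/def2-SVP in the gas phase.

Now the kind of energy, one at a time. With the vibrational ground level included, I get a 15.8 kcal/mol barrier in electronic energy with zero-point energy above the separated molecules at ωB97M-V/def2-TZVP//B3LYP-D3(BJ)/def2-SVP in the gas phase. Next comes a 15.3 kcal/mol barrier in enthalpy above the separated molecules at ωB97M-V/def2-TZVP//B3LYP-D3(BJ)/def2-SVP in the gas phase. On the thermal side, going from electronic energy to free energy (harmonic, 1 atm) at B3LYP-D3(BJ)/def2-SVP in the gas phase raises the barrier, counted from the separated molecules, by 14.0 kcal/mol. Treating the soft vibrations differently leads to a 29.1 kcal/mol barrier in free energy (low modes after Grimme, 1 atm) above the separated molecules at ωB97M-V/def2-TZVP//B3LYP-D3(BJ)/def2-SVP in the gas phase.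

The standard state of a free energy for dissolved species is a fixed reference concentration of each species, in place of the reference pressure used for gases. The quantity I usually want to quote is then a 26.7 kcal/mol barrier in free energy (harmonic, 1 M) above the separated molecules at ωB97M-V/def2-TZVP//B3LYP-D3(BJ)/def2-SVP in the gas phase.

Same geometries, other levels: on the geometries optimised at B3LYP-D3(BJ)/def2-SVP, the saddle point's and those of the minima on both sides, the barrier in electronic energy above the separated molecules in the gas phase comes to 12.5 kcal/mol at B3LYP-D3(BJ)/def2-SVP, 20.5 kcal/mol at B3LYP/6-31G(d), 11.4 kcal/mol at M06-2X/6-31G(d), 17.0 kcal/mol at ωB97X-D/def2-TZVP and 14.6 kcal/mol at ωB97M-V/def2-TZVP. Against the geometry's own level, in electronic energy in the gas phase, the change from B3LYP-D3(BJ)/def2-SVP to B3LYP/6-31G(d)//B3LYP-D3(BJ)/def2-SVP raises the barrier, counted from the separated molecules, by 8.0 kcal/mol. Also, in electronic energy in the gas phase, the change from B3LYP-D3(BJ)/def2-SVP to M06-2X/6-31G(d)//B3LYP-D3(BJ)/def2-SVP lowers the barrier, counted from the separated molecules, by 1.1 kcal/mol. And in electronic energy in the gas phase, the change from B3LYP-D3(BJ)/def2-SVP to ωB97X-D/def2-TZVP//B3LYP-D3(BJ)/def2-SVP raises the barrier, counted from the separated molecules, by 4.5 kcal/mol.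

Solvent models to finish. For the polar medium, going from the gas phase to the SMD (solvation model based on density) continuum model of acetonitrile at B3LYP-D3(BJ)/def2-SVP, in electronic energy, moves the barrier, counted from the separated molecules, by 0.6 kcal/mol, which counts as about the same. For the other one, going from the gas phase to the SMD (solvation model based on density) continuum model of toluene at B3LYP-D3(BJ)/def2-SVP, in electronic energy, moves the barrier, counted from the separated molecules, by 0.1 kcal/mol, which counts as about the same.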